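The groups on the reacting atoms can be read straight off the drawing: `CC[C:3]#[N+:9][CH2-:1].CCN(C)[C:4]#[N:2]>>CCN(C)[C:4]1=[N:2][CH2:1][N:9]=[C:3]1CC`. The step drawn here, read from left to right, is a 1,3-dipolar cycloaddition of a nitrile ylide to a cyano group. The ylide `[CH2-:1][N+:9]#[C:3]CC` carries an ethyl group on C3, and that carbon is triple-bonded to N9. N9 bears the formal positive charge and links C3 to C1, a methylene end with two hydrogens and the formal negative charge. The ylide therefore offers its two ends, C3 and C1, with N9 in the middle. The partner `CCN(C)[C:4]#[N:2]` offers both atoms of its cyano group. C4 carries an amino nitrogen with one ethyl and one methyl group, and N2 at the other end of the triple bond bears nothing else. Two bonds form: C3-C4 joins the ethyl-bearing carbon to the amino-bearing carbon, and C1-N2 joins the methylene end to the cyano nitrogen. The product `CC[C:3]1=[N:9][CH2:1][N:2]=[C:4]1N(C)CC` carries no formal charge. A five-membered ring is new in it: C3 now bears the ethyl group and a double bond to N9, C4 bears the amino group and a double bond to N2, and C1 is a methylene linking N2 and N9. Harmonic frequencies, geometries and energies all come from B3LYP-D3(BJ)/def2-SVP; ideal gases, 1 atm each, 298.15 K; both barriers are heights above the separated molecules; throughout this class two molecules meet at the saddle point. A Gibbs free energy of activation adds to the electronic barrier the changes in zero-point energy, thermal enthalpy and, times minus the temperature, entropy. This step shows 5.6 kcal/mol as electronic barrier and 19.4 kcal/mol in free energy, hence a correction of +13.8 kcal/mol. At the saddle point the two partners travel and tumble as one body; the free motion that is lost shows in the entropy term, +13.0 kcal/mol by itself. With 34 of the class's steps counted the median correction is +13.3 kcal/mol; four in five range from +12.7 kcal/mol to +14.2 kcal/mol; the step told here lies inside that range. On a further step of the class add 13.3 kcal/mol to the electronic barrier and keep a margin of 0.9 kcal/mol: that held in at least four of five counted steps. Tried on this step: 5.6 kcal/mol and 13.3 kcal/mol add up to 18.9 kcal/mol; the calculation gives 19.4 kcal/mol: 0.5 kcal/mol off, inside the margin.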